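`N[N:9]=[CH2:4].N[CH:5]=[O:3]`

Begin with the ring of four reacting atoms at the saddle point, N9, C5, O3 and C4; you can find each of them in the reaction as drawn: `N[N:9]=[CH2:4].N[CH:5]=[O:3]>>N[N:9]1[CH:5](N)[O:3][CH2:4]1`. In this step, as in every member of its class, a carbon-nitrogen bond forms, a carbon-oxygen bond forms, a carbon-nitrogen double bond becomes a single bond and a carbon-oxygen double bond becomes a single bond; the members are steps that start from two molecules, all from a public data set and recomputed here. For the class it counts which bonds change and which of them share an atom, nothing else in the molecules; no member has more than 9 non-hydrogen atoms. What are the two molecules? The first, `N[N:9]=[CH2:4]`, is the hydrazone of formaldehyde: its methylene end, C4, is joined by a double bond to N9, and N9 carries an amino group. The second, `N[CH:5]=[O:3]`, is formamide: C5 holds one hydrogen and an amino group and is joined by a double bond to O3. Which bonds form? You have two, N9-C5 and C4-O3, each joining an atom of one molecule to an atom of the other. And the double bonds? C5-O3 drops to a single bond, and C4-N9 drops to a single bond. What is new in the product, `N[N:9]1[CH:5](N)[O:3][CH2:4]1`? It has a ring, closed by N9-C5 and C4-O3. N9 now bears C4, C5 and its amino group, and O3 bears C4 and C5. C5 bears its hydrogen and amino group beside N9 and O3, and C4 is a methylene group linking N9 and O3. The two barriers told here count from the separated molecules; in this class two molecules meet at the saddle point; all at B3LYP-D3(BJ)/def2-SVP in the gas phase, the geometries and harmonic frequencies too. The zero-point energy is the vibrational energy left at absolute zero; the saddle point's share less the starting point's is added to the electronic barrier. +2.2 kcal/mol: that is the correction of this step, whose barrier is 52.9 kcal/mol in electronic energy and 55.1 kcal/mol with zero-point energy. 46 of this class's steps give a median correction of +1.6 kcal/mol; their middle four fifths span +0.9 kcal/mol to +2.3 kcal/mol; the step told here lies inside that range. Adding 1.6 kcal/mol to the electronic barrier of each of these steps gave the one with zero-point energy to within 0.7 kcal/mol in at least four cases in five: the margin to keep. Here: 52.9 kcal/mol plus 1.6 kcal/mol makes 54.5 kcal/mol, against 55.1 kcal/mol computed: 0.6 kcal/mol apart, inside the margin.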